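The forecaster thought first of two hydrogen atoms handed from a saturated molecule to a triple bond in one cyclic event.

What do the drawn structures say? The reactants are `C[C:3]#[CH:7]` and `N[CH2:1][CH2:6]N`, and the products are `C[CH:3]=[CH2:7]` and `N/[CH:1]=[CH:6]/N`. C3-H1 forms and C7-H6 forms. H1-C1 breaks and H6-C6 breaks. C1-C6 rises to a double bond, and C3-C7 drops to a double bond. C3 carries the methyl group, while C1 and C6 each carry an amino group. The six reacting atoms make up a ring at the transition state.

How high did the forecaster expect the barrier to be? The forecaster reasoned that giving up two strong bonds between saturated carbon and hydrogen in one step would be costly. It reasoned that the nitrogen lone pairs would make the neighbouring hydrogens easier to release, and that they would stabilise the developing double bond. The forecaster held that the barrier should therefore sit below that of a purely hydrocarbon partner.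

Where did the forecaster expect the transition state to lie? The forecaster argued that the ring-shaped exchange of two hydrogens would keep the saddle point central. Each hydrogen was expected to stand roughly between its old carbon and its new one. The forecaster thought that the bond being lost from C6 would be stretched, and that the new bond to C7 would still be the longer of the two.

What geometry does the calculation give? The saddle point shows lengths of 1.32 Å for C3-H1 and 1.56 Å for C7-H6 and 1.42 Å for H1-C1 and 1.24 Å for H6-C6 at the transition state. For the two bonds of H6, the calculation gives an H6-C6 distance of 1.24 Å and a C7-H6 distance of 1.56 Å.

How are the bonds described beyond their lengths? A definition is needed: by bond order is meant the Wiberg bond order in the IAO basis, by charge the IAO charge, at B3LYP-D3(BJ)/def2-SVP on the data set's geometries. At C6 and C7 the calculation finds that H6-C6 stands at 34% of its change in bond order at the transition state, and C7-H6 stands at 33% of its change in bond order. At C1 and C3 it finds that H1-C1 stands at 55% of its change in bond order, and C3-H1 stands at 53% of its change in bond order. For the pair around H1: at the transition state, H1-C1 and C3-H1 are about equally far along. For the pair around H6: H6-C6 and C7-H6 are about equally far along at the transition state. Between the two breaking bonds, H1-C1 is further along than H6-C6 at the transition state. Over the whole ring, on average the four forming and breaking bonds stand at 44% of their change in bond order at the transition state.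

What of the two carbon-carbon bonds? The calculation gives a C1-C6 bond order of 1.20 and a C3-C7 bond order of 2.31.

How are the energies counted? The convention is this: what follows is electronic energy at B3LYP-D3/TZVP in the gas phase wherever nothing else is named, with each barrier counted from the separate reactants, each as the data set optimised it on its own. The energies are the RGD1 data set's own, at B3LYP-D3/TZVP; the set assigned the saddle point to this reaction with a trained classifier and reports no path followed from it at a DFT level; bond orders and charges are ours, at B3LYP-D3(BJ)/def2-SVP on the data set's geometries.

How high is the saddle point? The calculation gives a 45.9 kcal/mol barrier in electronic energy at B3LYP-D3/TZVP in the gas phase (above the separate reactants, each as the data set optimised it on its own). Between the two sides it gives a reaction energy of -12.1 kcal/mol in electronic energy at B3LYP-D3/TZVP in the gas phase (between the molecules of the two sides, each as the data set optimised it on its own). For the back reaction it gives a reverse barrier of 58.0 kcal/mol in electronic energy at B3LYP-D3/TZVP in the gas phase (above the separate products, each as the data set optimised it on its own).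

What became of each guess? On the height: the blind forecast of 42.0 kcal/mol for the barrier in electronic energy at B3LYP-D3/TZVP in the gas phase (above the separate reactants, each as the data set optimised it on its own) came out 3.9 kcal/mol too low. On the place of the saddle point: the blind forecast that the transition state would be central holds: the saddle point is central. On the forming bond at C7: the blind forecast of 1.45 Å for C7-H6 at the transition state came out 0.11 Å too short, which counts as a hit. On the breaking bond at C6: the forecast of 1.35 Å for H6-C6 came out 0.11 Å too long, which counts as a hit.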